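The forecaster's first thought on seeing `C[C:3](C)(/[N:9]=[N:7]\[N:1]=[CH2:2])[CH3:4]` beside `C[C:3](C)=[N+:9]=[N:7][N:1]([CH2-:2])[CH3:4]` was of a methyl group on the move. As drawn, the methyl carbon C4 leaves the quaternary carbon C3 of the tert-butyl group and ends up on the nitrogen N1, the one that carries the methylene carbon C2. In the drawn reactant C3 is bonded to N9, N9 to N7 and N7 to N1. The product is drawn with a formal positive charge on N9 and a formal negative charge on C2.

The forecaster reasoned that the methyl group could bridge C3 and N1 and that the shift could therefore go through without an intermediate. It reasoned that a product with separated charges should lie high above the neutral starting material. The transition state was therefore expected to be late, with the new bond to nitrogen already developed and the old bond to carbon largely gone. The forecaster judged methyl to be a poor migrating group. It thought that the nitrogen terminus would offer the incoming carbon nothing that eases the passage. A very high barrier was expected on both counts. At the saddle point the breaking bond should be strongly stretched, and the forming bond should be the shorter of the two.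

What has to be known before any of this can be weighed? To begin with, where the methyl carbon sits when the energy is at its top. The bond that gives way starts from a C3-C4 distance of 1.54 Å at the reactant end of the path. In the optimised saddle point the same pair of atoms shows a C3-C4 distance of 2.32 Å at the transition state. On this stretched bond, the forecast of 2.20 Å for C3-C4 was 0.12 Å too short, which counts as a hit.

The other side of the methyl group is the next thing to ask about. How close has C4 come to its new partner? The calculation finds a C4-N1 distance of 2.10 Å, and the finished bond has a C4-N1 distance of 1.48 Å at the product end of the path. The blind forecast of 2.00 Å for C4-N1 at the transition state was 0.10 Å too short, which counts as a hit.

Distances alone do not tell how much bonding is left or already there. For that a measure is needed, and it has to be named: by bond order is meant the Wiberg bond order in the IAO basis, by charge the IAO charge, at B3LYP-D3(BJ)/def2-SVP. By this measure the methyl carbon keeps a C3-C4 bond order of 0.36 at the transition state and has acquired a C4-N1 bond order of 0.39. The chain between the two termini takes part as well, with a C3-N9 bond order of 1.41 and an N9-N7 bond order of 1.42. At the methylene end the computed structure has a C2-N1 bond order of 1.68.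

Does charge pile up on the atoms between which the methyl group travels? The receiving nitrogen goes from N1 with a charge of -0.22 e at the reactant end of the path to N1 with a charge of 0.02 e at the transition state. The migrating carbon itself goes from C4 with a charge of -0.39 e at the reactant end of the path to C4 with a charge of -0.40 e at the transition state.

How far along is each of the two bonds, counted against what it will be in the product? For the bond to carbon, C3-C4 has covered 63% of the way to its product bond order at the transition state. For the bond to nitrogen, C4-N1 has covered 41% of the way to its product bond order. Averaged, the two forming and breaking bonds have made 52% of their change in bond order on average, and the calculation assigns a synchronicity of 0.79 at the transition state. As to the course of the path, the path has a single stage. Where on the way from reactant to product does the saddle point then stand? Concerning its position, the blind forecast that the transition state would be late does not hold: this is a central transition state.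

The remaining question is how high the climb is. An energy means nothing until its convention is fixed: energies are given in electronic energy at ωB97M-V/def2-TZVP//B3LYP-D3(BJ)/def2-SVP in the gas phase, unless something else is named, and a barrier is counted from the minimum at the reactant end of the path. The two ends of the path are separated by a reaction energy of 11.9 kcal/mol in electronic energy between the minima at the two ends of the path at ωB97M-V/def2-TZVP//B3LYP-D3(BJ)/def2-SVP in the gas phase. For the methyl shift itself the computed path has a barrier of 71.5 kcal/mol in electronic energy above the minimum at the reactant end of the path at ωB97M-V/def2-TZVP//B3LYP-D3(BJ)/def2-SVP in the gas phase. Against that height, the blind forecast of 58.0 kcal/mol for the barrier in electronic energy above the minimum at the reactant end of the path at ωB97M-V/def2-TZVP//B3LYP-D3(BJ)/def2-SVP in the gas phase was 13.5 kcal/mol too low.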